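Read as drawn, the reaction `Fc1ccc([N:2]=[N+:8]=[N-:7])cc1.C/[CH:6]=[CH:5]\OC(F)(F)F>>C[C@@H:6]1[N:2](c2ccc(F)cc2)[N:8]=[N:7][C@@H:5]1OC(F)(F)F` joins an azide to an alkene. N2 carries the 4-fluorophenyl ring, N8 is the central nitrogen and N7 is the terminal one. On the alkene `C/[CH:6]=[CH:5]\OC(F)(F)F`, C6 bears a methyl group and C5 bears a trifluoromethoxy group. Two bonds form, N2-C6 and N7-C5, and C6-C5 and N2-N8 each drop to a single bond. N2, N8, N7, C5 and C6 end up in a five-membered ring. The second member keeps this alkene and replaces the azide by `C[Si](C)(C)[N:2]=[N+:8]=[N-:7]`, with a trimethylsilyl group on N2. The varied group stands directly on an atom that gains a bond.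

The forecaster reasoned that the aryl ring would conjugate with N2 and pull down the unoccupied orbital of the azide. It expected a sharper interaction with the occupied orbital of the alkene. The forecaster thought that electropositive silicon would push density into the azide and leave the unoccupied orbital high. It expected the key orbital gap with this alkene to widen. It also expected the three methyl groups on silicon to hamper the approach of N2 to C6. The forecaster concluded that the 4-fluorophenyl member would have the lower barrier, and it expected a moderate gap to the trimethylsilyl member.

Unless something else is named, barriers are counted from the complex of the two partners and given in electronic energy, in the gas phase, at ωB97M-V/def2-TZVP//B3LYP-D3(BJ)/def2-SVP. The blind forecast that the 4-fluorophenyl member would have the lower barrier holds: the barrier in electronic energy above the complex of the two partners at ωB97M-V/def2-TZVP//B3LYP-D3(BJ)/def2-SVP in the gas phase for the 4-fluorophenyl member, 27.8 kcal/mol, is lower than that for the trimethylsilyl member, 30.4 kcal/mol. On the size of the separation, the blind forecast of 2.5 kcal/mol for the gap by which the 4-fluorophenyl member would lie below the other, both barriers taken in electronic energy above the complex of the two partners at ωB97M-V/def2-TZVP//B3LYP-D3(BJ)/def2-SVP in the gas phase, came out 0.1 kcal/mol too small, which counts as a hit. In the calculation, the barrier in electronic energy above the complex of the two partners at ωB97M-V/def2-TZVP//B3LYP-D3(BJ)/def2-SVP in the gas phase of the 4-fluorophenyl member lies 2.6 kcal/mol below that of the trimethylsilyl member.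

The transition states come next, beginning at the atom that carries the varied group. The charges are IAO charges and the bond orders are of Wiberg's kind, in the IAO basis, at B3LYP-D3(BJ)/def2-SVP. The bond formed at that atom is N2-C6, and N2-C6 at the transition state of the 4-fluorophenyl member, 2.18 Å, is longer than that bond at the transition state of the trimethylsilyl member, 2.11 Å. N7-C5 is the other bond that forms, at the terminal nitrogen. Within the 4-fluorophenyl member, N7-C5 at the transition state of the 4-fluorophenyl member, 2.10 Å, is shorter than N2-C6, 2.18 Å. Within the trimethylsilyl member, N2-C6 at the transition state of the trimethylsilyl member, 2.11 Å, and N7-C5, 2.10 Å, are about the same, and at the transition state of the trimethylsilyl member, N7-C5 and N2-C6 are about equally far along. N2 itself carries a charge in both members, and the charge on N2 at the transition state of the trimethylsilyl member, -0.44 e, is more negative than that at the transition state of the 4-fluorophenyl member, -0.19 e. The two members are about the same in the N7-C5 distance, the charge on C6 and the charge on C5, all at the transition state. The transition state is early in both members.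

The step ends in the rings `C[C@H]1[C@@H](OC(F)(F)F)N=NN1c1ccc(F)cc1` and `C[C@H]1[C@@H](OC(F)(F)F)N=NN1[Si](C)(C)C`. For these two ends of the path, the reaction energy in electronic energy between the minima at the two ends of the path at ωB97M-V/def2-TZVP//B3LYP-D3(BJ)/def2-SVP in the gas phase for the 4-fluorophenyl member, -23.2 kcal/mol, is lower than that for the trimethylsilyl member, -19.2 kcal/mol.

How does the N2-C6 distance at the transition state go with the barrier in this pair?

In this pair the lower barrier in electronic energy above the complex of the two partners at ωB97M-V/def2-TZVP//B3LYP-D3(BJ)/def2-SVP in the gas phase goes with the longer N2-C6 distance at the transition state.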